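`[CH:6]#[N+:1][CH2-:3].C/[N:2]=[CH:7]/CCC#N>>C[N:2]1[CH2:3][N:1]=[CH:6][C@@H:7]1CCC#N`

`[CH:6]#[N+:1][CH2-:3].C/[N:2]=[CH:7]/CC(F)(F)F>>C[N:2]1[CH2:3][N:1]=[CH:6][C@@H:7]1CC(F)(F)F`

The pair shown is made of two reactions of a single class: from left to right as drawn, a 1,3-dipolar cycloaddition of a nitrile ylide to an imine each time.

The one change between the two structures is a single group: the cyanomethyl member has a cyanomethyl group where the trifluoromethyl member has a trifluoromethyl group. On the left-hand side of each reaction stand two separate molecules. One is the same nitrile ylide in both, with C6 triply bonded to N1 and N1 bonded to the methylene carbon C3; N1 carries the positive formal charge and C3 the negative one. The other is an imine, with a methyl group on N2 and N2 double-bonded to C7, and this is the molecule that differs. On the right-hand side stands one molecule, a five-membered ring. Its ring runs N2, C3, N1, C6, C7 and back to N2. Both reactions make the same bond changes. C6-C7 forms and N2-C3 forms. C7-N2 drops to a single bond, and the triple bond of the ylide is a double bond on the right-hand side, between the same two atoms. The changed group sits further off from these atoms. C7 bears a methylene carbon, and that methylene carbon bears the group, on the left-hand side as on the right, where C7 is a ring atom.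

The four reaction energies are electronic energies, computed at B3LYP-D3(BJ)/def2-SVP; one definition serves both members: right-hand side less left-hand side, taken between the separate, relaxed molecules of the two sides; two reaction energies within 1.0 kcal/mol of each other are too close to call; otherwise the more negative one is named as the lower; the same structures, those optimised in the gas phase, are used in both media.

The cyanomethyl member's reaction energy in the gas phase amounts to -60.3 kcal/mol, the trifluoromethyl member's to -61.6 kcal/mol: a difference of 1.3 kcal/mol, and the trifluoromethyl member lies lower.

The reaction energies in a conductor-like polarizable continuum model of acetonitrile are -57.8 kcal/mol (the cyanomethyl member) and -60.0 kcal/mol (the trifluoromethyl member), so that the trifluoromethyl member lies 2.2 kcal/mol lower.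

The difference, the trifluoromethyl member's reaction energy less the cyanomethyl member's, is what a formal exchange would cost or give: the trifluoromethyl member's reaction forwards together with the cyanomethyl member's backwards.

Between the gas phase and the conductor-like model of acetonitrile the shifts in reaction energy are +2.5 kcal/mol for the cyanomethyl member, +1.6 kcal/mol for the trifluoromethyl member: the difference goes from -1.3 kcal/mol to -2.2 kcal/mol, a change of 0.9 kcal/mol.

From 41 reactions of this class 41 pairs were formed and counted: a reaction energy shifts by 1.6 kcal/mol in the median, a difference by 0.4 kcal/mol (sizes only); eight in ten differences change by 0.8 kcal/mol at most; of 35 pairs with a lower member in the gas phase, that member is still the lower in the conductor-like model of acetonitrile in 35, the other one in none, and the call is too close in none; this pair was itself counted.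

In the case of one more pair from this class, estimate the difference in the conductor-like model of acetonitrile by the one in the gas phase; eight times out of ten the two lie within 0.8 kcal/mol; the ranking is kept in 35 of 35 ranked pairs; single reaction energies are shifted at least twice as much, 1.6 kcal/mol against 0.4 kcal/mol in the median; the counts compare one setting with the other and give no verdict on the continuum model.

This pair: a change of 0.9 kcal/mol in the difference, outside the 0.8 kcal/mol that covers eight pairs in ten; in the gas phase as in the conductor-like model of acetonitrile, the lower reaction energy belongs to the trifluoromethyl member.

How often such an estimate holds was counted on some computed cases of the class; for further cases it may hold less often.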